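`C[N-:3][N+:1]#[C:9]C(F)(F)F.C[CH:2]=[CH2:5]>>C[N:3]1[N:1]=[C:9](C(F)(F)F)[CH2:5][C@@H:2]1C`

`C[N-:3][N+:1]#[C:9]C(F)(F)F.CC(=O)N[CH:2]=[CH2:5]>>CC(=O)N[C@@H:2]1[N:3](C)[N:1]=[C:9](C(F)(F)F)[CH2:5]1`

As drawn, from left to right, either reaction is a 1,3-dipolar cycloaddition of a nitrile imine to an alkene.

Common to the methyl member and the acetamido member is the nitrile imine `C[N-:3][N+:1]#[C:9]C(F)(F)F`. In it N3 carries a methyl group and a formal negative charge, N1 carries a formal positive charge, and N1 is triply bonded to C9, which bears a trifluoromethyl group. Each alkene has a terminal methylene carbon, C5, double-bonded to C2, a carbon with one hydrogen. Two bonds form in both reactions: C9-C5 joins the carbon end of the nitrile imine to the methylene end of the alkene, and N3-C2 joins the methylated nitrogen to the other alkene carbon. C5-C2 drops to a single bond. C9-N1, a triple bond in the drawing of the reactant, stands as a double bond in the product. The atoms N3, N1, C9, C5 and C2 make up the five-membered ring of each product. The one group that differs stands on C2, an atom of the new N3-C2 bond: a methyl group in the methyl member, and an acetamido group, attached through its amide nitrogen, in the acetamido member. Each product carries that group on the ring carbon C2, next to N3, and the trifluoromethyl group on C9.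

At 1.0 kcal/mol or less a gap counts as too close to call; all barriers here are electronic energies in the gas phase; one set of geometries, from B3LYP-D3(BJ)/def2-SVP, serves both levels; the zero of both barriers is the separated molecules. At M06-2X/def2-TZVP the barrier is 7.9 kcal/mol for the methyl member and 5.9 kcal/mol for the acetamido member: the acetamido member has the lower one, by 2.0 kcal/mol. The methyl member's barrier stands at 6.5 kcal/mol and the acetamido member's at 4.3 kcal/mol at ωB97M-V/def2-TZVP; the gap is 2.2 kcal/mol, and the lower barrier is the acetamido member's. The change from M06-2X/def2-TZVP to ωB97M-V/def2-TZVP moves the methyl member's barrier by -1.4 kcal/mol and the acetamido member's by -1.6 kcal/mol; with its sign, as the acetamido member's barrier less the methyl member's, the gap reads -2.0 kcal/mol and then -2.2 kcal/mol: a move of 0.2 kcal/mol. Taking the counted pairs of the class together, 115 pairs of 134 reactions, by size, the median move is 1.4 kcal/mol for a barrier and 0.2 kcal/mol for a gap, and eight gaps of ten move by 0.4 kcal/mol or less; among the 83 pairs with a called gap at M06-2X/def2-TZVP the order is the same at ωB97M-V/def2-TZVP for 81, the other way round for none and too close to call for 2; this pair is among those counted. As for a further pair of this class, carry the gap over from M06-2X/def2-TZVP to ωB97M-V/def2-TZVP unchanged and allow 0.4 kcal/mol, which covers eight cases of ten; a single barrier is another matter: its median move, 1.4 kcal/mol, is at least twice the gap's, 0.2 kcal/mol; what is counted is how the change of level carries through a pair, not the error of either level. Worked on this pair: a move of 0.2 kcal/mol, within the 0.4 kcal/mol that eight of ten keep; the pair's order holds: the acetamido member has the lower barrier at M06-2X/def2-TZVP and at ωB97M-V/def2-TZVP.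

How often such an estimate holds was counted on some computed cases of the class; for further cases it may hold less often.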